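`COCC[C:5](C)=[O+:7][BH-:9](C)C`

A methyl group and a two-carbon chain ending in a methoxy group sit on C5, and two methyl groups sit on B9, in `COCC[C:5](C)=[O+:7][BH-:9](C)C>>COCC[C@@H:5](C)[O:7][B:9](C)C`. The step drawn here, read from left to right, is a hydride shift from boron to carbon in the Lewis adduct of a borane and a carbonyl compound.

The left side is one molecule, a ketone whose carbonyl oxygen O7 is bonded to boron. O7 is drawn with a formal plus charge and B9 with a formal minus charge, and B9 also holds H9.

The right side is again one molecule, the dimethylborinic ester of a secondary alcohol, and it carries no formal charges. The new bond on this side is H9-C5. The bond that is gone is B9-H9. C5-O7 drops to a single bond, which leaves O7 as the oxygen of the ester. B9 has four bonds on the left and three on the right. C5 has three neighbours on the left and four on the right, all different, and the product is drawn with one defined handedness at that carbon.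

Throughout this class one molecule becomes another; each reaction energy is the difference between the reactant and the product, each at its lowest located minimum: what the product side has, less what the reactant side has; geometries, harmonic frequencies and energies are all computed at B3LYP-D3(BJ)/def2-SVP in the gas phase; free energies are for ideal gases at 298.15 K, each species at 1 atm. For this step the calculation gives a reaction energy of -40.9 kcal/mol in electronic energy and of -37.4 kcal/mol in free energy: its correction is +3.5 kcal/mol. +1.3 kcal/mol is the entropy term by itself: with the count of molecules unchanged, translation carries over and rotation nearly so; beside the entropy term stands +2.2 kcal/mol of zero-point energy and thermal enthalpy. Whatever the class, over 14,077 computed steps in which one molecule becomes another, the largest with 26 non-hydrogen atoms, the median correction is 0.0 kcal/mol, four in five from -1.7 kcal/mol to +2.8 kcal/mol; so a step of no known class is estimated by its electronic reaction energy unchanged, with 2.8 kcal/mol as the margin. The 253 steps counted for this class have their median correction at +2.8 kcal/mol, and four in five of the corrections lie between +1.7 kcal/mol and +3.7 kcal/mol; this step lies inside that range. With the class known, add 2.8 kcal/mol to a further step's electronic reaction energy to get the one in free energy, with a margin of 1.1 kcal/mol, that range's farthest reach from its median; such a margin covers the correction alone and says nothing of how accurate either reaction energy is. This step by the coarser rule: -40.9 kcal/mol unchanged, against -37.4 kcal/mol from the calculation, a gap of 3.5 kcal/mol, outside that rule's margin of 2.8 kcal/mol. The class's rule on this step: -40.9 kcal/mol plus 2.8 kcal/mol gives -38.1 kcal/mol, 0.7 kcal/mol from the computed -37.4 kcal/mol, inside the class's margin of 1.1 kcal/mol; the nearer estimate is the class's.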